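A: The forecaster's first look went to this drawing: `n12ncnc(N)c2ccc1[C@]1(C#N)O[C@H:4](CO)[C@H:1]([C@H]1OC)[O:2][C:7](C)=[O:3]>>c1cc2c(N)ncnn2c1[C@@]1(C#N)[C@H](OC)[CH:1]=[C:4](O1)CO.[O:2]=[C:7](C)[OH:3]`. This is a loss of acetic acid from an acetate. The forecaster pictured a single cyclic transition state, with the carbon-oxygen cleavage running ahead of the other changes. It thought C1 would carry partial cationic character there, with the departing carboxylate strongly polarised.

B: What would that partial charge on C1 cost?

A: The forecaster reasoned that a secondary centre would help a little. It thought the neighbouring carbon with the methoxy group would withdraw electrons from C1. The nearby carbon with the cyano group and the heteroaromatic ring should do the same, and that withdrawal should raise the barrier slightly.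

B: Would anything pay some of that back?

A: The ring oxygen on C4 should help. The forecaster reasoned that its lone pair would stabilise the forming enol ether and offset part of the penalty.

B: And the height of the barrier?

A: The forecaster judged that these effects would leave it about where a simple secondary acetate should sit.

B: What would the transition state look like?

A: The forecaster expected C1-O2 to be stretched, with the same inductive effects keeping that bond from running much further. It reasoned that H4 would be roughly shared and leaning toward O3.

B: Now the numbers. Where do they come from?

A: Both energies and geometries were computed with the neural network potential OrbMol v2. The potential was built to copy ωB97M-V with def2-TZVPD. A small network trained on like steps at the potential's target DFT level corrected the electronic energies. Counting starts at the path's first minimum, in gas-phase electronic energy.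

B: How high is it?

A: The calculation returns a 58.3 kcal/mol barrier. The blind forecast of 48.0 kcal/mol for the barrier ended up 10.3 kcal/mol too low. The barrier rests on one initial conformer.

B: And the two sides of the step?

A: They differ by a 1.2 kcal/mol reaction energy, from one end of the path to the other, the products staying together as one complex.

B: Turn to the heavy atoms at the saddle point.

A: Wiberg bond orders stem from GFN2-xTB. The ring carbons show C1-C4 with a bond order of 1.35 at the saddle point, and the acetate carbon shows C7-O3 with a bond order of 1.37 beside O2-C7 with a bond order of 1.50. The departing oxygen has C1-O2 with a bond order of 0.34.

B: What are the distances for that oxygen?

A: The optimised structures have C1-O2 at 1.43 Å in the path's first minimum and a C1-O2 distance of 1.96 Å at the transition state. The guess of 2.12 Å for C1-O2 was 0.16 Å too long.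

B: Then H4, on both of its partners.

A: The saddle point carries C4-H4 with a bond order of 0.39 and O3-H4 with a bond order of 0.43. On the carbon side, the geometries give C4-H4 of length 1.09 Å at the path's reactant end and a C4-H4 distance of 1.37 Å at the transition state.

B: And on the oxygen side?

A: Here the computation shows O3-H4 measuring 0.99 Å at the end of the path and an O3-H4 distance of 1.24 Å at the transition state. The forecast of 1.27 Å for O3-H4 turned out 0.03 Å too long. The electronic energies contain no zero-point energy, while a hydrogen moves in this step. A hydrogen bond that is not drawn joins the former H4 to a bridging oxygen at the end. Not drawn is a hydrogen bond at the start and at the end, from a hydroxyl hydrogen to O3.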